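`O=[N+]([O-])c1cccc([C:8]([CH:1]=[C:2]=[O:9])=[O:6])c1.C1C[C:5](=[O:4])C1>>O=[N+]([O-])c1cccc([C:8]2=[CH:1][C:2](=[O:9])[O:4][C:5]3(CCC3)[O:6]2)c1`

`c1ccc(O[C:8]([CH:1]=[C:2]=[O:9])=[O:6])cc1.C1C[C:5](=[O:4])C1>>c1ccc(O[C:8]2=[CH:1][C:2](=[O:9])[O:4][C:5]3(CCC3)[O:6]2)cc1`

The pair shown is made of two reactions of a single class: from left to right as drawn, a [4+2] cycloaddition of an alpha-oxoketene with a carbonyl compound to a 1,3-dioxin-4-one each time.

One group is all that changes between the two drawings: the substituent on C8. In the 3-nitrophenyl member it is a 3-nitrophenyl ring, bonded to C8 through a ring carbon; in the phenoxy member it is a phenoxy group, bonded to C8 through its oxygen.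

The left-hand side of each member is two separate molecules. One is the oxoketene: C8 carries O6 as a carbonyl oxygen and is bonded to C1, C1 is double-bonded to C2, and C2 is double-bonded to O9. The other is cyclobutanone, its carbonyl made up of C5 and O4. The right-hand side is one molecule with a six-membered ring of four carbons and two oxygens, plus a four-membered carbon ring sharing one atom with it. That ring runs C8, C1, C2, O4, C5, O6, and the shared atom is C5.

Two bonds form, in both members alike: O6-C5 and C2-O4. No bond is lost outright. O6-C8, C1-C2 and C5-O4 each drop to a single bond, and C8-C1 rises to a double bond.

The changed group sits directly on C8 on both sides, so on an atom whose bonds change. The nitro group of the 3-nitrophenyl member lies further off, meta to C8 on the benzene ring. The phenyl ring of the phenoxy member lies one oxygen away from C8.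

A reaction energy is, for both members, the difference between the separate, relaxed molecules of the two sides, left-hand side subtracted from right-hand side; neither the kind of energy nor the level changes: each number is an electronic reaction energy at B3LYP-D3(BJ)/def2-SVP; two reaction energies within 1.0 kcal/mol of each other are too close to call; otherwise the more negative one is named as the lower; reactants and products keep their gas-phase structures, and the solvent model is applied to these in a single-point calculation.

In the gas phase, -30.1 kcal/mol is computed as the reaction energy of the 3-nitrophenyl member, -18.9 kcal/mol as that of the phenoxy member, so that the 3-nitrophenyl member lies 11.2 kcal/mol lower.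

In a conductor-like polarizable continuum model of acetonitrile the reaction energy of the 3-nitrophenyl member is -28.3 kcal/mol and that of the phenoxy member -18.1 kcal/mol; the difference comes to 10.2 kcal/mol, and the lower value belongs to the 3-nitrophenyl member.

Run the phenoxy member's reaction forwards and the 3-nitrophenyl member's backwards, on paper: the energy of that exchange is the phenoxy member's reaction energy less the 3-nitrophenyl member's.

The shifts from the gas phase to the conductor-like model of acetonitrile are +1.8 kcal/mol (the 3-nitrophenyl member) and +0.8 kcal/mol (the phenoxy member); with its sign, the difference is +11.2 kcal/mol before and +10.2 kcal/mol after the change, 1.0 kcal/mol apart.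

From 468 reactions of this class 824 pairs were formed and counted: a reaction energy shifts by 1.7 kcal/mol in the median, a difference by 0.5 kcal/mol (sizes only); eight in ten differences change by 1.1 kcal/mol at most; a lower member can be named in the gas phase in 551 pairs: in the conductor-like model of acetonitrile the same member is lower in 502, the other in 1, and the call is too close in 48; this pair is part of that count.

Looking ahead to the next pair of this class, take the difference as it stands in the gas phase and use that value in the conductor-like model of acetonitrile: eight pairs out of ten stay within 1.1 kcal/mol; the ranking is kept in 502 of 551 ranked pairs; single reaction energies are shifted at least twice as much, 1.7 kcal/mol against 0.5 kcal/mol in the median; the 1.1 kcal/mol reflects how the differences scatter, not how accurate the continuum model is.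

The rule, applied to this pair, misses by 1.0 kcal/mol, within the 1.1 kcal/mol allowed; in the gas phase as in the conductor-like model of acetonitrile, the lower reaction energy belongs to the 3-nitrophenyl member.

How often such an estimate holds was counted on some computed cases of the class; for further cases it may hold less often.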